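How do I read this step from the structures: `O=C(/[CH:3]=[CH:9]/c1ccccc1)N/N=C(\C)c1ccc(C2CCCCC2)cc1.[CH:1]1[CH:5]=[CH:2]C[CH:8]=1>>N(/NC(=O)[C@@H:3]1[C@@H:2]2[CH:5]=[CH:1][C@H:8]([C@H:9]1c1ccccc1)C2)=C(\c1ccc(cc1)C1CCCCC1)C`?

Take the bonds in turn. C9-C8 forms and C3-C2 forms, and each of these new bonds joins an alkene carbon of the substrate to an end of the diene unit in the cyclopentadiene. No bond breaks as drawn. C3-C9 falls to a single bond. In the cyclopentadiene ring, C8-C1 and C5-C2 each drop to a single bond, and C1-C5 becomes double.

In kind, the step is a Diels-Alder reaction.

Now look at what sits on the reacting atoms. C3 carries the carbonyl group, which is joined through nitrogen to the rest of the substrate. C9 carries a phenyl ring. C8 and C2 are each bonded to the methylene carbon of the ring, and in the product that carbon is a one-carbon bridge. The alkene therefore has two unlike ends, whereas the two ends of the diene unit are alike as drawn.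

That leaves some open questions. Are the new bonds equally long at the saddle point? What has happened to the bonds of the alkene and the diene unit there? Which partner gives electrons? What is the barrier, and where does the step end? Behind the structures and energies stands OrbMol v2 (a neural network potential). The potential approximates ωB97M-V with def2-TZVPD. Geometries and energies both include a correction from a small network taught on like steps at the potential's target DFT level.

Begin with the lengths. C3-C2 at the transition state, 2.25 Å, is longer than C9-C8, 2.13 Å. Set beside those values, there is C9-C8 at 1.57 Å in the path's last minimum, and also C3-C2 at 1.57 Å at the product end.

Next come the bond orders: charges and Wiberg bond orders were computed with GFN2-xTB. The new bonds show C9-C8 with a bond order of 0.35 in the transition state and C3-C2 with a bond order of 0.30. The alkene unit of the substrate has C3-C9 with a bond order of 1.42. In the cyclopentadiene ring the calculation finds C8-C1 with a bond order of 1.45, C1-C5 with a bond order of 1.41 and C5-C2 with a bond order of 1.47.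

Which partner gives electrons? The cyclopentadiene has given up electron density at the transition state, and the substrate has taken up electron density at the transition state.

We come to the energy, and for it the setting: gas-phase electronic energy, with barriers measured from the partners' complex. What is the barrier? The calculation puts the step at a barrier that comes to 19.8 kcal/mol. And where does the step end? It comes out with a -18.5 kcal/mol reaction energy, between the two end minima. The barrier is counted from one arrangement and conformer of the partners, and a lower one is not ruled out. The carbonyl group on the alkene lies under the diene (endo), and the other approach is not told here.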